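Start from the structures as drawn: `C[Si](C)(C)/[CH:7]=[CH:5]/[CH2:1][SiH2:2]C>>C[Si](C)(C)[C@H:7]([SiH2:2]C)[CH:5]=[CH2:1]`. On the left, C7 carries the trimethylsilyl group, C5 stands next to it, and C1 is a methylene carbon holding Si2, which bears a methyl group and two hydrogens. On the right, C7 carries both silicon groups and C1 is a methylene end. Si2-C7 forms and Si2-C1 breaks in the same step. C1-C5 rises to a double bond, and C5-C7 drops to a single bond.

The step drawn here, read from left to right, is a 1,3-silyl shift of an allylsilane.

What has to be known now? How high is the saddle point, in which kind of energy, and counted from where? Any answer needs its terms named: unless something else is named, an energy here is an electronic energy at ωB97M-V/def2-TZVP on geometries from B3LYP-D3(BJ)/def2-SVP in the gas phase, and a barrier is counted from the reactant at its lowest located minimum.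

The climb to the saddle point comes out as a 45.6 kcal/mol barrier in electronic energy above the reactant at its lowest located minimum at ωB97M-V/def2-TZVP//B3LYP-D3(BJ)/def2-SVP in the gas phase. What happens once the molecule is allowed its vibrations? With the zero-point term the calculation has a 44.7 kcal/mol barrier in electronic energy with zero-point energy above the reactant at its lowest located minimum at ωB97M-V/def2-TZVP//B3LYP-D3(BJ)/def2-SVP in the gas phase. Enthalpy comes next, with a 44.2 kcal/mol barrier in enthalpy above the reactant at its lowest located minimum at ωB97M-V/def2-TZVP//B3LYP-D3(BJ)/def2-SVP in the gas phase. The density functional used for the geometries offers a check on that step: at B3LYP-D3(BJ)/def2-SVP in the gas phase, enthalpy in place of electronic energy lowers the barrier, counted from the reactant at its lowest located minimum, by 1.4 kcal/mol.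

The free energy of activation is the difference in Gibbs free energy between the transition state and the reactant, taken at a given temperature and standard state. Treating every mode as harmonic, the calculation arrives at a 46.4 kcal/mol barrier in free energy (harmonic, 1 atm) above the reactant at its lowest located minimum at ωB97M-V/def2-TZVP//B3LYP-D3(BJ)/def2-SVP in the gas phase. Does the handling of the low modes matter? The treatment after Grimme yields a 45.6 kcal/mol barrier in free energy (low modes after Grimme, 1 atm) above the reactant at its lowest located minimum at ωB97M-V/def2-TZVP//B3LYP-D3(BJ)/def2-SVP in the gas phase. At B3LYP-D3(BJ)/def2-SVP in the gas phase, free energy (low modes after Grimme, 1 atm) in place of electronic energy moves the barrier, counted from the reactant at its lowest located minimum, by 0.0 kcal/mol, which counts as about the same. And the standard state? The harmonic count gives a 46.4 kcal/mol barrier in free energy (harmonic, 1 M) above the reactant at its lowest located minimum at ωB97M-V/def2-TZVP//B3LYP-D3(BJ)/def2-SVP in the gas phase, and the count after Grimme gives a 45.6 kcal/mol barrier in free energy (low modes after Grimme, 1 M) above the reactant at its lowest located minimum at ωB97M-V/def2-TZVP//B3LYP-D3(BJ)/def2-SVP in the gas phase.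

From where is all this counted? So far every count has used the zero named above. The minimum at the reactant end of the path is a starting point of its own, and it carries a 44.9 kcal/mol barrier in electronic energy above the minimum at the reactant end of the path at ωB97M-V/def2-TZVP//B3LYP-D3(BJ)/def2-SVP in the gas phase.

Where does the step lead? The step has a -0.9 kcal/mol reaction energy in electronic energy between the minima at the two ends of the path at B3LYP-D3(BJ)/def2-SVP in the gas phase. It also shows a -0.9 kcal/mol reaction energy in electronic energy between the minima at the two ends of the path at ωB97M-V/def2-TZVP//B3LYP-D3(BJ)/def2-SVP in the gas phase.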